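`COC(=O)[C:8]1=[C:9](c2ccccc2F)[N:7](C)[C:4](=[O:6])[C:3]1=[O:10]>>COC(=O)[C:8](/[C:9](c1ccccc1F)=[N:7]/C)=[C:3]=[O:10].[C-:4]#[O+:6]`

`CCC[C:9]1=[C:8](C(=O)OC)[C:3](=[O:10])[C:4](=[O:6])[N:7]1C>>CCC/[C:9]([C:8](C(=O)OC)=[C:3]=[O:10])=[N:7]\C.[C-:4]#[O+:6]`

Taken from left to right as drawn, the one reaction is a loss of carbon monoxide from a pyrrole-2,3-dione to an imidoylketene and so is the other.

The single change between the two structures: the group on C9, a fluorinated benzene ring in the 2-fluorophenyl member and a straight three-carbon chain in the propyl member. Left-hand side, both members: one molecule, a five-membered ring with two carbonyl groups side by side. Reading round the ring: N7, C4 carrying O6, C3 carrying O10, C8 carrying the methyl ester group, C9, and back to N7. Right-hand side: two molecules. One is an open chain with a ketene end made of C8, C3 and O10 and an imine made of C9 and N7. The other is carbon monoxide, made of C4 and O6.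

Gone on the right-hand side: N7-C4 and C4-C3. Every bond on the right-hand side joins atoms that are already joined on the left-hand side. N7-C9 rises to a double bond, C3-C8 rises to a double bond, and C8-C9 drops to a single bond. C4-O6 is a triple bond in carbon monoxide.

The varied group stands on C9 on both sides, directly on an atom whose bonds change. On the left-hand side C9 is a ring carbon; on the right-hand side it is the imine carbon. In the 2-fluorophenyl member the fluorine is on the benzene ring position next to the carbon attached to C9.

For both members the reaction energy is taken between the separate, relaxed molecules of the two sides, right-hand side less left-hand side; which member has the lower, that is the more negative, reaction energy is said only for differences above 1.0 kcal/mol; the same structures, those optimised at B3LYP-D3(BJ)/def2-SVP, are used at both levels; the reaction energies compared are electronic ones, for the gas phase.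

The reaction energies at M06-2X/def2-TZVP are 28.4 kcal/mol (the 2-fluorophenyl member) and 31.1 kcal/mol (the propyl member); the two differ by 2.7 kcal/mol, with the 2-fluorophenyl member the lower.

The 2-fluorophenyl member's reaction energy at ωB97M-V/def2-TZVP amounts to 28.4 kcal/mol, the propyl member's to 31.1 kcal/mol; the difference comes to 2.7 kcal/mol, and the lower value belongs to the 2-fluorophenyl member.

The propyl member's reaction energy less the 2-fluorophenyl member's equals the energy of an exchange on paper, in which the propyl member's reaction runs forwards and the 2-fluorophenyl member's backwards.

Putting ωB97M-V/def2-TZVP in place of M06-2X/def2-TZVP shifts the 2-fluorophenyl member's reaction energy by 0.0 kcal/mol and the propyl member's by 0.0 kcal/mol: the difference stays at +2.7 kcal/mol, the same to the tenth.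

In this class, where 202 pairs of 139 reactions are counted, the median shift of a reaction energy is 0.3 kcal/mol in size, the median change of a difference 0.3 kcal/mol; eight in ten differences change by 0.7 kcal/mol or less; a lower member is named at M06-2X/def2-TZVP in 144 pairs; at ωB97M-V/def2-TZVP that member stays lower in 136, gives way in none, and the call is too close in 8; this pair was itself counted.

If the pair is a new one of this class, carry the difference at M06-2X/def2-TZVP over unchanged; eight times out of ten the difference at ωB97M-V/def2-TZVP lies within 0.7 kcal/mol of that; the ranking is kept in 136 of 144 ranked pairs; single reaction energies are shifted no more than differences in this class: 0.3 kcal/mol against 0.3 kcal/mol in the median; what is measured is the change of level, not the error of either level.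

The rule holds exactly here: the difference is the same to the tenth at both settings; the 2-fluorophenyl member stays the lower member, at M06-2X/def2-TZVP and at ωB97M-V/def2-TZVP.

How often such an estimate holds was counted on some computed cases of the class; for further cases it may hold less often.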